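What can be trusted before any calculation is the drawing: `C[C:6](C)=[S+:3][O-:9].COC(=O)OC[C:4]#[CH:5]>>COC(=O)OC[C:4]1=[CH:5][O:9][S:3][C:6]1(C)C`. Two methyl groups sit on C6, which is double-bonded to S3; S3 carries a formal positive charge and O9, bonded to it, a formal negative one. On the other partner, C5 is the alkyne end and bears a hydrogen, while C4 bears a methylene group that leads through oxygen to the carbonate group. The new bonds are C6-C4 and O9-C5, and C6-S3 drops to a single bond while C4-C5 drops from a triple to a double bond. The reacting atoms form a ring of five atoms at the transition state.

The step drawn here, read from left to right, is a 1,3-dipolar cycloaddition of a sulfine (a thiocarbonyl oxide) to an alkyne.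

What has to be known next? How high does the saddle point between these two ends lie, and which of the possible numbers is meant by "the barrier"? The convention comes before any value: unless the sentence names something else, read every energy as electronic energy at ωB97M-V/def2-TZVP on geometries from B3LYP-D3(BJ)/def2-SVP in the gas phase and every barrier as measured from the separated molecules. On that footing the calculation finds a 22.6 kcal/mol barrier in electronic energy above the separated molecules at ωB97M-V/def2-TZVP//B3LYP-D3(BJ)/def2-SVP in the gas phase.

But molecules vibrate, so is a bare electronic value enough? Zero-point energy comes next, and the climb is a 23.9 kcal/mol barrier in electronic energy with zero-point energy above the separated molecules at ωB97M-V/def2-TZVP//B3LYP-D3(BJ)/def2-SVP in the gas phase. What does enthalpy say? The same saddle point has a 23.2 kcal/mol barrier in enthalpy above the separated molecules at ωB97M-V/def2-TZVP//B3LYP-D3(BJ)/def2-SVP in the gas phase. Free energy is a separate question, and the answer is a 37.4 kcal/mol barrier in free energy (harmonic, 1 atm) above the separated molecules at ωB97M-V/def2-TZVP//B3LYP-D3(BJ)/def2-SVP in the gas phase.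

That value still treats every vibration as harmonic. The treatment of low modes after Grimme places each vibration's entropy between that of a harmonic oscillator and that of a free rotor, nearer the rotor the softer the vibration, and keeps zero-point energy and enthalpy harmonic. With it the calculation arrives at a 38.0 kcal/mol barrier in free energy (low modes after Grimme, 1 atm) above the separated molecules at ωB97M-V/def2-TZVP//B3LYP-D3(BJ)/def2-SVP in the gas phase.

Does the standard state matter too? The harmonic treatment comes to a 35.5 kcal/mol barrier in free energy (harmonic, 1 M) above the separated molecules at ωB97M-V/def2-TZVP//B3LYP-D3(BJ)/def2-SVP in the gas phase. The treatment of low modes comes to a 36.1 kcal/mol barrier in free energy (low modes after Grimme, 1 M) above the separated molecules at ωB97M-V/def2-TZVP//B3LYP-D3(BJ)/def2-SVP in the gas phase.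

One question remains: what happens when the geometries stay and the method changes? The barrier in electronic energy above the separated molecules in the gas phase, always with the saddle point and the minima on both sides as optimised at B3LYP-D3(BJ)/def2-SVP, comes to 12.0 kcal/mol at B3LYP-D3(BJ)/def2-SVP, 21.0 kcal/mol at B3LYP/6-31G(d), 23.4 kcal/mol at M06-2X/def2-TZVP, 16.9 kcal/mol at ωB97X-D/def2-SVP and 22.6 kcal/mol at ωB97M-V/def2-TZVP.

How far does each stand from the level that made the geometries? For the first, going from B3LYP-D3(BJ)/def2-SVP to B3LYP/6-31G(d)//B3LYP-D3(BJ)/def2-SVP, in electronic energy in the gas phase, raises the barrier, counted from the separated molecules, by 9.0 kcal/mol. For the second, going from B3LYP-D3(BJ)/def2-SVP to M06-2X/def2-TZVP//B3LYP-D3(BJ)/def2-SVP, in electronic energy in the gas phase, raises the barrier, counted from the separated molecules, by 11.4 kcal/mol. For the third, going from B3LYP-D3(BJ)/def2-SVP to ωB97X-D/def2-SVP//B3LYP-D3(BJ)/def2-SVP, in electronic energy in the gas phase, raises the barrier, counted from the separated molecules, by 4.9 kcal/mol.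

And where does the step lead? It ends in the five-membered ring `COC(=O)OCC1=COSC1(C)C`.

The step closes with a reaction energy of -41.0 kcal/mol in electronic energy between the minima at the two ends of the path at ωB97M-V/def2-TZVP//B3LYP-D3(BJ)/def2-SVP in the gas phase.

The calculation also gives a reaction energy of -49.3 kcal/mol in electronic energy between the minima at the two ends of the path at B3LYP-D3(BJ)/def2-SVP in the gas phase.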